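`CO[C:4](C)=[C:7]=O.C1C[CH:9]=[CH:6]1`

Reading the drawing: C4 of the ketene `CO[C:4](C)=[C:7]=O` carries a methoxy group and a methyl group and is double-bonded to C7, and C7 is in turn double-bonded to the ketene oxygen and bears no other group. The partner `C1C[CH:9]=[CH:6]1` is cyclobutene: C6 and C9 are the two alkene carbons, each with one hydrogen and one ring methylene neighbour, and the two methylene groups make up the rest of the four-membered ring. The whole step as drawn is `CO[C:4](C)=[C:7]=O.C1C[CH:9]=[CH:6]1>>CO[C@:4]1(C)[C:7](=O)[C@H:6]2CC[C@@H:9]12`. As drawn, from left to right, this step is a [2+2] cycloaddition of a ketene with an alkene to a cyclobutanone. Two bonds form, C4-C9 and C7-C6, and each joins a ketene carbon to an alkene carbon. C4-C7 drops to a single bond, and C6-C9 drops to a single bond. New in the product is a second four-membered ring, made of C4, C7, C6 and C9 and sharing C6-C9 with the cyclobutene ring. C7 is now a ketone carbon, C4 is a stereocentre bearing methoxy, methyl, C7 and C9, and C6 and C9 are ring-fusion stereocentres, each bearing one hydrogen. Geometries from B3LYP-D3(BJ)/def2-SVP; on them electronic energies in the gas phase, barriers from the separated molecules. At B3LYP-D3(BJ)/def2-SVP this step's barrier is 3.8 kcal/mol, at B3LYP-D3(BJ)/def2-TZVP 8.1 kcal/mol: a move by +4.3 kcal/mol. The 76 steps of its class computed alike show +2.8 kcal/mol in the median for that change, eight of ten between +2.0 kcal/mol and +4.0 kcal/mol: this step lies over the upper end of that span. For a next step of this class computed alike, add the class's median to its barrier at B3LYP-D3(BJ)/def2-SVP and allow 1.2 kcal/mol either way for the barrier at B3LYP-D3(BJ)/def2-TZVP: in the class itself that held for eight of ten or more of the steps. If nothing is added, this step's barrier at B3LYP-D3(BJ)/def2-SVP is 4.3 kcal/mol off the one at B3LYP-D3(BJ)/def2-TZVP; once the median is added the distance is 1.5 kcal/mol (the sum: 6.6 kcal/mol): outside the allowance. This step belongs to the 76 steps counted.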